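Start with what you can read off the structures: which groups sit on the reacting atoms? In `Br[C:2]([CH:1]=[CH2:7])=[CH2:5]` a bromine sits on C2, one of the two inner carbons, and its neighbour C1 carries a hydrogen, while C5 and C7 are methylene ends. In `CCC[CH:3]=[O:6]` C3 carries a propyl group and a hydrogen, and it is double-bonded to O6. The whole step reads `Br[C:2]([CH:1]=[CH2:7])=[CH2:5].CCC[CH:3]=[O:6]>>CCC[C@H:3]1[CH2:5][C:2](Br)=[CH:1][CH2:7][O:6]1`.

What has to happen? Two bonds form: C5-C3 and C7-O6. C3-O6 drops to a single bond, C5-C2 drops to a single bond, C1-C7 drops to a single bond, and C2-C1 rises to a double bond. The drawn product has a ring of six atoms: C3, C5, C2, C1, C7 and O6.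

The step drawn here, read from left to right, is a hetero-Diels-Alder reaction of a diene with a heterodienophile.

At the saddle point the reacting atoms form a ring of six atoms, in the endo arrangement. That saddle point and the minima on both sides were optimised at B3LYP-D3(BJ)/def2-SVP, and every other level is a single point on those geometries. So how high is the barrier, and how far does the number differ from level to level? Here the level is B3LYP-D3(BJ)/def2-SVP in the gas phase, energies are told in electronic energy and a barrier is measured from the separated molecules, save where something else is named. In the calculation the step faces a barrier of 20.4 kcal/mol at B3LYP-D3(BJ)/def2-SVP in the gas phase, in electronic energy, above the separated molecules.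

What do the other levels give? Two of them differ from the geometry's own level in basis set alone. The first of these yields a barrier of 19.3 kcal/mol at B3LYP-D3(BJ)/6-31G(d)//B3LYP-D3(BJ)/def2-SVP in the gas phase, in electronic energy, above the separated molecules. The second brings a barrier of 23.6 kcal/mol at B3LYP-D3(BJ)/def2-TZVP//B3LYP-D3(BJ)/def2-SVP in the gas phase, in electronic energy, above the separated molecules. Then come the two remaining levels. Here you read a barrier of 22.2 kcal/mol at M06-2X/6-31G(d)//B3LYP-D3(BJ)/def2-SVP in the gas phase, in electronic energy, above the separated molecules. The last entry is a barrier of 25.6 kcal/mol at ωB97M-V/def2-TZVP//B3LYP-D3(BJ)/def2-SVP in the gas phase, in electronic energy, above the separated molecules.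

Now the reaction energies, in the same order. You begin with a -27.9 kcal/mol reaction energy at B3LYP-D3(BJ)/def2-SVP in the gas phase, in electronic energy, between the separate, relaxed molecules of the two sides. Next stands a -28.4 kcal/mol reaction energy at B3LYP-D3(BJ)/6-31G(d)//B3LYP-D3(BJ)/def2-SVP in the gas phase, in electronic energy, between the separate, relaxed molecules of the two sides. After it comes a -21.5 kcal/mol reaction energy at B3LYP-D3(BJ)/def2-TZVP//B3LYP-D3(BJ)/def2-SVP in the gas phase, in electronic energy, between the separate, relaxed molecules of the two sides. Then you have a -34.5 kcal/mol reaction energy at M06-2X/6-31G(d)//B3LYP-D3(BJ)/def2-SVP in the gas phase, in electronic energy, between the separate, relaxed molecules of the two sides. Finally there is a -28.5 kcal/mol reaction energy at ωB97M-V/def2-TZVP//B3LYP-D3(BJ)/def2-SVP in the gas phase, in electronic energy, between the separate, relaxed molecules of the two sides.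

And how big is each shift of the barrier against the geometry's own level? Take the levels in turn: going from B3LYP-D3(BJ)/def2-SVP to B3LYP-D3(BJ)/6-31G(d)//B3LYP-D3(BJ)/def2-SVP, in electronic energy in the gas phase, lowers the barrier, counted from the separated molecules, by 1.1 kcal/mol. For the next one, going from B3LYP-D3(BJ)/def2-SVP to B3LYP-D3(BJ)/def2-TZVP//B3LYP-D3(BJ)/def2-SVP, in electronic energy in the gas phase, raises the barrier, counted from the separated molecules, by 3.2 kcal/mol. Turning to the third, going from B3LYP-D3(BJ)/def2-SVP to M06-2X/6-31G(d)//B3LYP-D3(BJ)/def2-SVP, in electronic energy in the gas phase, raises the barrier, counted from the separated molecules, by 1.8 kcal/mol. And for the fourth, going from B3LYP-D3(BJ)/def2-SVP to ωB97M-V/def2-TZVP//B3LYP-D3(BJ)/def2-SVP, in electronic energy in the gas phase, raises the barrier, counted from the separated molecules, by 5.2 kcal/mol.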